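Take the step as drawn, `C[C:8](CCCC/[CH:5]=[CH:9]/[CH:7]=[CH2:6])=[CH2:2]>>C[C@@:8]12CCCC[C@H:5]1[CH:9]=[CH:7][CH2:6][CH2:2]2`, and ask what has to be made: two new bonds, C6-C2 and C5-C8. What has to give way for them? C6-C7 drops to a single bond, C9-C5 drops to a single bond, C2-C8 drops to a single bond, and C7-C9 rises to a double bond. A chain of four methylene carbons links C8, which carries a methyl group, to C5. The product as drawn has two six-membered rings sharing C5-C8.

As drawn, from left to right, this step is an intramolecular Diels-Alder reaction.

A sceptic wants to know where the geometries come from. The saddle point and the minima on both sides were optimised at B3LYP-D3(BJ)/def2-SVP in the gas phase, and every other level here is a single point on those geometries. At the saddle point the two rings meet at C5-C8, and the ring fusion is trans. How high is the barrier, and how far does the number differ from level to level? The drawing alone carries no energy.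

Unless something else is named, an energy here is an electronic energy at B3LYP-D3(BJ)/def2-SVP in the gas phase and a barrier is counted from the reactant at its lowest located minimum. The calculation has a 27.5 kcal/mol barrier at B3LYP-D3(BJ)/def2-SVP in the gas phase, in electronic energy, above the reactant at its lowest located minimum. Change only the basis set: what is the barrier then? On those same geometries, the answer comes out as a 27.7 kcal/mol barrier at B3LYP-D3(BJ)/6-31G(d)//B3LYP-D3(BJ)/def2-SVP in the gas phase, in electronic energy, above the reactant at its lowest located minimum. A third basis set remains to be asked about. Computed that way, the step shows a 30.9 kcal/mol barrier at B3LYP-D3(BJ)/def2-TZVP//B3LYP-D3(BJ)/def2-SVP in the gas phase, in electronic energy, above the reactant at its lowest located minimum. What remains is a level that differs in both parts of its name. Here the calculation arrives at a 33.1 kcal/mol barrier at ωB97M-V/def2-TZVP//B3LYP-D3(BJ)/def2-SVP in the gas phase, in electronic energy, above the reactant at its lowest located minimum.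

Now the other end of the path: what separates the reactant from the product, level by level? The geometry's own level comes first, with a reaction energy of -37.5 kcal/mol at B3LYP-D3(BJ)/def2-SVP in the gas phase, in electronic energy, between the reactant and the product, each at its lowest located minimum. Next stands a reaction energy of -37.0 kcal/mol at B3LYP-D3(BJ)/6-31G(d)//B3LYP-D3(BJ)/def2-SVP in the gas phase, in electronic energy, between the reactant and the product, each at its lowest located minimum. The third entry is a reaction energy of -30.2 kcal/mol at B3LYP-D3(BJ)/def2-TZVP//B3LYP-D3(BJ)/def2-SVP in the gas phase, in electronic energy, between the reactant and the product, each at its lowest located minimum. The fourth is a reaction energy of -40.3 kcal/mol at ωB97M-V/def2-TZVP//B3LYP-D3(BJ)/def2-SVP in the gas phase, in electronic energy, between the reactant and the product, each at its lowest located minimum.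

One question is left: how large is each shift of the barrier, set against the level of the geometry? Begin with the basis set tried first: in electronic energy in the gas phase, the change from B3LYP-D3(BJ)/def2-SVP to B3LYP-D3(BJ)/6-31G(d)//B3LYP-D3(BJ)/def2-SVP moves the barrier, counted from the reactant at its lowest located minimum, by 0.2 kcal/mol: the two values count as about the same. For the third basis set, in electronic energy in the gas phase, the change from B3LYP-D3(BJ)/def2-SVP to B3LYP-D3(BJ)/def2-TZVP//B3LYP-D3(BJ)/def2-SVP raises the barrier, counted from the reactant at its lowest located minimum, by 3.4 kcal/mol. For the remaining level, in electronic energy in the gas phase, the change from B3LYP-D3(BJ)/def2-SVP to ωB97M-V/def2-TZVP//B3LYP-D3(BJ)/def2-SVP raises the barrier, counted from the reactant at its lowest located minimum, by 5.6 kcal/mol.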